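`C[Si](C)(C)/[CH:5]=[CH:8]/[CH2:6][B:1](Cl)Cl>>C[Si](C)(C)[C@H:5]([CH:8]=[CH2:6])[B:1](Cl)Cl`

`Clc1ccc(/[CH:5]=[CH:8]/[CH2:6][B:1](Cl)Cl)cc1>>Clc1ccc([C@H:5]([B:1](Cl)Cl)[CH:8]=[CH2:6])cc1`

The pair shown is made of two reactions of a single class: from left to right as drawn, a 1,3-borotropic shift of an allylboron compound each time.

The single change between the two structures is the group on C5: a trimethylsilyl group in the trimethylsilyl member, a 4-chlorophenyl group in the 4-chlorophenyl member. On the left-hand side of each reaction stands one molecule, a chain of three carbons in the sequence C5, C8, C6. Its boron atom B1 carries two chlorines and is bonded to the end carbon C6. On the right-hand side stands one molecule again, an isomer of the left-hand one. The same bonds change in both members. The right-hand side has B1-C5, which the left-hand side does not have, and B1-C6 is gone. C8-C5 drops to a single bond, and C6-C8 rises to a double bond. The changed group sits directly on C5, an atom whose bonds change, on the left-hand side and on the right-hand side alike: through silicon in the trimethylsilyl member, through a ring carbon in the 4-chlorophenyl member. The chlorine of that ring lies further off, at the ring position opposite the point of attachment to C5.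

Reactants and products keep the structures optimised at B3LYP-D3(BJ)/def2-SVP, where their harmonic frequencies are computed as well; a difference of 1.0 kcal/mol or less is too close to call; above that, the lower reaction energy is the more negative or less positive one; neither the level nor the medium changes: each number is a reaction energy at B3LYP-D3(BJ)/def2-SVP in the gas phase; right-hand side less left-hand side, taken between the reactant and the product, each at its lowest located minimum: that is either member's reaction energy; the conditions behind a free energy are an ideal gas at 1 atm for each molecule, and 298.15 K. In electronic energy, -5.6 kcal/mol is computed as the reaction energy of the trimethylsilyl member, 6.2 kcal/mol as that of the 4-chlorophenyl member: the trimethylsilyl member is lower in reaction energy by 11.8 kcal/mol. In free energy the trimethylsilyl member shows a reaction energy of -3.7 kcal/mol, the 4-chlorophenyl member one of 6.3 kcal/mol; the two differ by 10.0 kcal/mol, with the trimethylsilyl member the lower. Run the 4-chlorophenyl member's reaction forwards and the trimethylsilyl member's backwards, on paper: the energy of that exchange is the 4-chlorophenyl member's reaction energy less the trimethylsilyl member's. The step from electronic energy to free energy changes the reaction energy of the trimethylsilyl member by +1.9 kcal/mol and that of the 4-chlorophenyl member by +0.1 kcal/mol; with its sign, the difference is +11.8 kcal/mol before and +10.0 kcal/mol after the change, 1.8 kcal/mol apart. From 89 reactions of this class 88 pairs were formed and counted: signs aside, the median is 0.7 kcal/mol for a reaction energy's shift and 1.5 kcal/mol for a difference's change, and 2.0 kcal/mol bounds the change in eight pairs out of ten; of 69 pairs with a lower member in electronic energy, that member is still the lower in free energy in 63, the other one in none, and the call is too close in 6; this pair is part of that count. Given a further pair from this class, take the difference as it stands in electronic energy and use that value in free energy: eight pairs out of ten stay within 2.0 kcal/mol; the lower member stays the lower in 63 of 69 pairs that can be ranked; single reaction energies are shifted no more than differences in this class: 0.7 kcal/mol against 1.5 kcal/mol in the median; the accuracy of the harmonic treatment is not what these counts test. For this pair the rule is off by 1.8 kcal/mol, a miss within the 2.0 kcal/mol that covers eight pairs in ten; in electronic energy as in free energy, the lower reaction energy belongs to the trimethylsilyl member.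

How often such an estimate holds was counted on some computed cases of the class; for further cases it may hold less often.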